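What changes in this step, and how high is its barrier?

Take the reaction as drawn, `C[C:1]#[N+:3][CH2-:7].C[C:5]#[C:4]c1cccc(C(F)(F)F)c1>>C[C:1]1=[N:3][CH2:7][C:4](c2cccc(C(F)(F)F)c2)=[C:5]1C`: a methyl group sits on C1 and another on C5, C4 bears a phenyl ring with a trifluoromethyl group in the meta position, and C7 is a methylene end with two hydrogens. The step drawn here, read from left to right, is a 1,3-dipolar cycloaddition of a nitrile ylide to an alkyne.

The ylide `[CH2-:7][N+:3]#[C:1]C` is a unit of three atoms: C1 is triply bonded to N3, N3 is singly bonded to C7, and the drawing puts a positive formal charge on N3 and a negative one on C7. Its two ends, C1 and C7, are the atoms that take up new bonds. The alkyne `C[C:5]#[C:4]c1cccc(C(F)(F)F)c1` brings the triple bond C5-C4, and neither of its two carbons holds a hydrogen. Two bonds form: C1-C5 joins the two methyl-bearing carbons, and C7-C4 joins the methylene end to the aryl-bearing carbon.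

The product `C[C:1]1=[N:3][CH2:7][C:4](c2cccc(C(F)(F)F)c2)=[C:5]1C` has a new five-membered ring of C1, N3, C7, C4 and C5. In this ring C1 is doubly bonded to N3, C5-C4 is a double bond, and C7 is a ring methylene between N3 and C4. No atom of the product carries a formal charge.

Electronic energies in the gas phase, barriers from the complex of the two partners; both levels on geometries from B3LYP-D3(BJ)/def2-SVP. From M06-2X/def2-TZVP to ωB97M-V/def2-TZVP this step's barrier goes from 12.3 kcal/mol to 12.7 kcal/mol: by +0.4 kcal/mol. The class's own record, 61 steps computed alike: a median move of -0.1 kcal/mol, eight of ten from -0.5 kcal/mol to +0.3 kcal/mol: this step lies over the upper end of that span. At -0.1 kcal/mol the class's median move adds little, so the allowance matters most; for a next step of this class computed alike, add the class's median to its barrier at M06-2X/def2-TZVP and allow 0.4 kcal/mol either way for the barrier at ωB97M-V/def2-TZVP: eight of ten or more of the steps counted came within the allowance. This step itself: 12.3 kcal/mol at M06-2X/def2-TZVP against 12.7 kcal/mol at ωB97M-V/def2-TZVP, 0.4 kcal/mol apart; with the median added 12.2 kcal/mol, 0.5 kcal/mol apart: outside the allowance; here the barrier at M06-2X/def2-TZVP taken as it is lies nearer than the sum. This step is itself among the 61 steps counted.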